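`CC(C)/[CH:2]=[S+:1]/[O-:8].CCO[C:5](C)=[CH2:4]>>CCO[C@:5]1(C)[O:8][S:1][C@@H:2](C(C)C)[CH2:4]1`

`CC(C)/[CH:2]=[S+:1]/[O-:8].CC[C:5](C)=[CH2:4]>>CC[C@@:5]1(C)[O:8][S:1][C@H:2](C(C)C)[CH2:4]1`

Each of the two reactions drawn here, read from left to right, is a 1,3-dipolar cycloaddition of a sulfine (a thiocarbonyl oxide) to an alkene.

The sulfine is the same in both: C2 carries an isopropyl group and one hydrogen and is double-bonded to S1, and S1, with a formal positive charge, holds O8, with a formal negative charge. The alkene has the same core in the ethoxy member and the ethyl member: a methylene end, C4, double-bonded to C5, and a methyl group on C5. Two new bonds form, the same two in both reactions: C2-C4 joins the sulfine carbon to the methylene end, and O8-C5 joins the sulfine oxygen to the substituted alkene carbon. C2-S1 and C4-C5 each drop to a single bond. The one group that changes sits on C5, an atom that gains a bond: in the ethoxy member it is an ethoxy group, attached through its oxygen, and in the ethyl member an ethyl group, attached through carbon. Each product is a neutral five-membered ring of S1, O8, C5, C4 and C2. C2 keeps its isopropyl group, C4 is a ring methylene, and C5 carries the methyl group, O8 and the ethoxy or ethyl group.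

Electronic energy and the gas phase apply to every barrier here; both members' barriers are counted from the separated molecules; which barrier is the lower is said only for gaps over 1.0 kcal/mol; no structure is optimised anew for either level: the geometries are those of B3LYP-D3(BJ)/def2-SVP. Each member's transition state is the endo one; the exo paths are not compared here. Endo and exo go by the alkene's methyl group here, and not by the group that is varied. At M06-2X/def2-TZVP the barrier is 15.5 kcal/mol for the ethoxy member and 16.7 kcal/mol for the ethyl member: the two lie 1.2 kcal/mol apart, and the ethoxy member has the lower barrier. The ethoxy member comes to a barrier of 16.6 kcal/mol at ωB97M-V/def2-TZVP, the ethyl member to one of 16.9 kcal/mol; the gap, 0.3 kcal/mol, is too close to call. With the change of level the ethoxy member's barrier moves by +1.1 kcal/mol and the ethyl member's by +0.2 kcal/mol; taken as the ethyl member's barrier less the ethoxy member's, the gap is +1.2 kcal/mol at M06-2X/def2-TZVP and +0.3 kcal/mol at ωB97M-V/def2-TZVP, a move of 0.9 kcal/mol. Among 481 counted pairs that 378 reactions of the class form, by size, the median move is 0.3 kcal/mol for a barrier and 0.2 kcal/mol for a gap, and eight gaps of ten move by 0.4 kcal/mol or less; the order that is called at M06-2X/def2-TZVP, in 337 pairs, stands at ωB97M-V/def2-TZVP in 320, is turned round in none and is too close to call in 17; this pair is one of those counted. If a further pair of this class is in question, the estimate of the gap at ωB97M-V/def2-TZVP is the gap at M06-2X/def2-TZVP, to within 0.4 kcal/mol in eight cases of ten; against a gap's 0.2 kcal/mol, a barrier's own median move is 0.3 kcal/mol: more, but not twice as much; how true either level is lies outside these numbers. For this pair the gap's move is 0.9 kcal/mol: beyond the 0.4 kcal/mol that covers eight cases of ten; the order of the two is called at M06-2X/def2-TZVP and too close to call at ωB97M-V/def2-TZVP.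

How often such an estimate holds was counted on some computed cases of the class; for further cases it may hold less often.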